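Begin with what the drawing can vouch for. The cyanomethyl member is drawn as `N#CC[N:3]=[N+:1]=[N-:8].COC(=O)C[C:6]#[C:5]C>>COC(=O)C[c:6]1[n:3](CC#N)[n:1][n:8][c:5]1C`. The 4-fluorophenyl member puts `[N-:8]=[N+:1]=[N:3]c1ccc(F)cc1` in place of the first partner, and the alkyne `C[C:5]#[C:6]CC(=O)OC` stays as it is. Two bonds form in both, N3-C6 and N8-C5. C6 carries the methylene with the ester group, and C5 carries the methyl group. The one varied group sits on N3, an atom that takes a new bond: either a cyanomethyl group, with its cyano group one carbon away from N3, or a 4-fluorophenyl group, with its ring attached to N3 directly.

What might that change do before any energy is known? The forecaster reasoned that bending the azide would break part of its conjugation with the aryl ring. The forecaster reasoned that the cyano group would pull electron density inductively and lower the empty orbital of an azide with no conjugation to lose. It reasoned that a near-neutral alkyne would donate into that orbital. The forecaster expected the cyanomethyl member to have the lower barrier, and it guessed a size for the gap.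

Here the level is ωB97M-V/def2-TZVP//B3LYP-D3(BJ)/def2-SVP in the gas phase, energies are told in electronic energy and a barrier is measured from the complex of the two partners, save where something else is named. On the order of the two members, the blind forecast that the cyanomethyl member would have the lower barrier holds: the barrier in electronic energy above the complex of the two partners at ωB97M-V/def2-TZVP//B3LYP-D3(BJ)/def2-SVP in the gas phase for the 4-fluorophenyl member, 26.6 kcal/mol, is higher than that for the cyanomethyl member, 25.0 kcal/mol. The blind forecast of 1.5 kcal/mol for the gap by which the cyanomethyl member would lie below the other, both barriers taken in electronic energy above the complex of the two partners at ωB97M-V/def2-TZVP//B3LYP-D3(BJ)/def2-SVP in the gas phase, came out 0.1 kcal/mol too small, which counts as a hit. Stated from one member to the other, the barrier in electronic energy above the complex of the two partners at ωB97M-V/def2-TZVP//B3LYP-D3(BJ)/def2-SVP in the gas phase of the 4-fluorophenyl member lies 1.6 kcal/mol above that of the cyanomethyl member.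

What has to be known next is the transition state of each member. The bond orders are of Wiberg's kind, in the IAO basis, at B3LYP-D3(BJ)/def2-SVP. N3 carries the changed group: what does its new bond look like in each member? The two members are about the same in the N3-C6 distance, the share of its change in bond order that N3-C6 has made and the share of its change in bond order that N8-C5 has made, all at the transition state. How long are the two new bonds within each structure? N3-C6 at the transition state of the cyanomethyl member, 2.24 Å, is longer than N8-C5, 2.14 Å, and N8-C5 at the transition state of the 4-fluorophenyl member, 2.11 Å, is shorter than N3-C6, 2.26 Å. How far has each bond come? N8-C5 and N3-C6 are about equally far along at the transition state of the cyanomethyl member, and N8-C5 and N3-C6 are about equally far along at the transition state of the 4-fluorophenyl member. And where on the path do these structures stand? The transition state is early in both members.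

Where does the step end? The reaction energy in electronic energy between the minima at the two ends of the path at ωB97M-V/def2-TZVP//B3LYP-D3(BJ)/def2-SVP in the gas phase for the 4-fluorophenyl member, -63.7 kcal/mol, is higher than that for the cyanomethyl member, -68.5 kcal/mol.

One doubt remains: how far does the difference in barrier hang on the energy method? The geometry calculations come to a 20.8 kcal/mol barrier in electronic energy above the complex of the two partners at B3LYP-D3(BJ)/def2-SVP in the gas phase for the cyanomethyl member. Next to that stands a 22.0 kcal/mol barrier in electronic energy above the complex of the two partners at B3LYP-D3(BJ)/def2-SVP in the gas phase for the 4-fluorophenyl member.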